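`C[C:9]#[N+:6][CH2-:7].C[C:4](C)=[N:2]c1ccco1`

What, exactly, does one methyl group on C9 change in this reaction?

Let us put the drawing on the board: `C[C:9]#[N+:6][CH2-:7].C[C:4](C)=[N:2]c1ccco1>>C[C:9]1=[N:6][CH2:7][N:2](c2ccco2)[C:4]1(C)C`. That is the methyl member, and its partner with the varied group is `[CH2-:7][N+:6]#[C:9]C`. The hydrogen member carries hydrogen on C9 instead, in `[CH:9]#[N+:6][CH2-:7]`, and meets the same partner, `C[C:4](C)=[N:2]c1ccco1`. Reading the labels, we see two bonds form, C9-C4 and C7-N2, while C4-N2 drops to a single bond and C9-N6 drops to a double bond. The varied group stands directly on C9, an atom that gains a bond in this step.

That leaves us with open questions. Does the barrier respond, and in which direction? Does the new bond at C9 respond, or the other new bond? How evenly do the two bonds form?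

We begin with the barrier. Here the level is ωB97M-V/def2-TZVP//B3LYP-D3(BJ)/def2-SVP in the gas phase, energies are told in electronic energy and a barrier is measured from the separated molecules, save where something else is named. In the calculation, from the hydrogen member to the methyl member the barrier in electronic energy above the separated molecules at ωB97M-V/def2-TZVP//B3LYP-D3(BJ)/def2-SVP in the gas phase goes down by 2.2 kcal/mol, from 6.5 kcal/mol to 4.3 kcal/mol.

Now we go to the transition states, and for the progress of the bonds we need one definition: by bond order is meant the Wiberg bond order in the IAO basis, at B3LYP-D3(BJ)/def2-SVP. The group sits on C9, and our next bond is C9-C4. Setting the two members side by side, the two members are about the same in the C9-C4 distance and the mean share of their change in bond order that the two forming bonds have made, all at the transition state.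

Now we take C7-N2, the other new bond. In the optimised structures, C7-N2 at the transition state of the hydrogen member, 2.59 Å, is shorter than that bond at the transition state of the methyl member, 2.67 Å.

Which of the two new bonds has come further in each member? C9-C4 is further along than C7-N2 at the transition state of the hydrogen member, and at the transition state of the methyl member, C9-C4 is further along than C7-N2. How evenly do they form? Here the calculation finds that the synchronicity at the transition state of the methyl member, 0.58, is smaller than that at the transition state of the hydrogen member, 0.64. Where on the path do these saddle points stand? The transition state is early in both members.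

At the end of the path, the reaction energy in electronic energy between the separate, relaxed molecules of the two sides at ωB97M-V/def2-TZVP//B3LYP-D3(BJ)/def2-SVP in the gas phase for the hydrogen member, -65.9 kcal/mol, is higher than that for the methyl member, -68.3 kcal/mol. We look again at the barriers, where the barrier in electronic energy above the separated molecules at B3LYP-D3(BJ)/def2-SVP in the gas phase for the hydrogen member, 5.8 kcal/mol, is higher than that for the methyl member, 3.1 kcal/mol.

Does the C7-N2 distance at the transition state go along with the barrier here?

In this pair the lower barrier in electronic energy above the separated molecules at ωB97M-V/def2-TZVP//B3LYP-D3(BJ)/def2-SVP in the gas phase goes with the longer C7-N2 distance at the transition state.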